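`CC(C)/[CH:5]=[S+:6]/[O-:4].c1ccc([C:9]#[CH:3])nc1>>CC(C)[C@H:5]1[S:6][O:4][C:9](c2ccccn2)=[CH:3]1`

`CC(C)/[CH:5]=[S+:6]/[O-:4].CC(C)C[C:9]#[CH:3]>>CC(C)C[C:9]1=[CH:3][C@@H:5](C(C)C)[S:6][O:4]1`

Each of the two reactions drawn here, read from left to right, is a 1,3-dipolar cycloaddition of a sulfine (a thiocarbonyl oxide) to an alkyne.

The single change between the two structures is the group on C9. The 2-pyridyl member carries a pyridine ring there, joined through the ring carbon next to the ring nitrogen; the isobutyl member carries an isobutyl group, joined through its methylene carbon. The rest of the drawing does not differ. The sulfine is one and the same molecule in both: C5 holds a hydrogen and an isopropyl group and is double-bonded to S6, S6 bears a formal positive charge, and O4, bonded to S6, bears a formal negative charge. The partner in each case is a terminal alkyne, with C3 as the end carbon that holds a hydrogen and C9 as the inner carbon. Two bonds form: C5-C3 and O4-C9. C5-S6 drops to a single bond, and the C3-C9 triple bond ends as a double bond. No bond breaks as drawn. C9 gains its bond to O4, so the changed group sits directly on an atom that gains a bond. Each product is a neutral five-membered ring of C5, S6, O4, C9 and C3, with the isopropyl group on C5 and the member's own group on C9.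

For either member a barrier is the height above the separated molecules; every barrier below is an electronic energy at B3LYP-D3(BJ)/def2-SVP; one set of geometries, from the gas phase, serves both media; two barriers that lie 1.0 kcal/mol or less apart count as too close to call. In the gas phase the barrier is 9.1 kcal/mol for the 2-pyridyl member and 10.2 kcal/mol for the isobutyl member: the two lie 1.1 kcal/mol apart, and the 2-pyridyl member has the lower barrier. In a conductor-like polarizable continuum model of toluene one finds a barrier of 10.2 kcal/mol for the 2-pyridyl member and of 11.7 kcal/mol for the isobutyl member; the gap is 1.5 kcal/mol, and the lower barrier is the 2-pyridyl member's. The change from the gas phase to the conductor-like model of toluene moves the 2-pyridyl member's barrier by +1.1 kcal/mol and the isobutyl member's by +1.5 kcal/mol; with its sign, as the isobutyl member's barrier less the 2-pyridyl member's, the gap reads +1.1 kcal/mol and then +1.5 kcal/mol: a move of 0.4 kcal/mol. For the 562 pairs counted in this class, which 457 reactions make up, a single barrier moves by a median of 1.6 kcal/mol, the gap of a pair by a median of 0.2 kcal/mol, signs left aside; eight of ten gaps keep within 0.5 kcal/mol; 276 of the pairs have a gap that is called in the gas phase: in the conductor-like model of toluene the order is kept in 243 of these, turned round in none and too close to call in 33; this pair is among those counted. For a further pair of this class, carry the gap over from the gas phase to the conductor-like model of toluene unchanged and allow 0.5 kcal/mol, which covers eight cases of ten; a single barrier is another matter: its median move, 1.6 kcal/mol, is at least twice the gap's, 0.2 kcal/mol; these numbers are on the change of medium alone, not on how true the continuum model is. With 0.4 kcal/mol, the move of this pair's gap lies within the 0.5 kcal/mol that eight of ten keep; the order of the two holds, with the 2-pyridyl member the lower in the gas phase as in the conductor-like model of toluene.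

How often such an estimate holds was counted on some computed cases of the class; for further cases it may hold less often.

A basis as small as def2-SVP describes oxidised sulfur poorly. Outside that comparison, on the same geometries, the more reliable ωB97M-V/def2-TZVP gives gas-phase barriers of 20.2 kcal/mol for the 2-pyridyl member and 20.6 kcal/mol for the isobutyl member.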